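`C[C:6](=[CH2:5])[C:1](F)=[CH2:8].Fc1cc(F)cc([CH:4]=[O:9])c1`

Let us put a ring of six atoms on the board: C5, C6, C1 and C8 from one molecule, O9 and C4 from the other. The molecule that gives the four carbons is the diene `[CH2:5]=[C:6](C)[C:1](=[CH2:8])F`, with a methyl group on C6 and a fluorine on C1; its methylene ends are C5 and C8. The molecule that gives the other two atoms is the aldehyde `[O:9]=[CH:4]c1cc(F)cc(F)c1`, with C4 as its carbonyl carbon and O9 as its oxygen. The whole step, drawn with labels, is `C[C:6](=[CH2:5])[C:1](F)=[CH2:8].Fc1cc(F)cc([CH:4]=[O:9])c1>>C[C:6]1=[C:1](F)[CH2:8][O:9][C@@H:4](c2cc(F)cc(F)c2)[CH2:5]1`. Reading across the arrow, two bonds form, C5-C4 and C8-O9. C4-O9, C5-C6 and C1-C8 drop to single bonds, and C6-C1 rises to a double bond.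

Now the one change. In the aldehyde we have just drawn, C4 carries a 3,5-difluorophenyl group. In the other member that group is a difluoromethyl group, and the aldehyde is `[O:9]=[CH:4]C(F)F`. The group stands directly on C4, an atom at one end of a forming bond, and the diene stays as it is. What does this change do to the barrier? What does it do to each new bond at the transition state? And where does each step end?

The setting, unless another is named: electronic energy, ωB97M-V/def2-TZVP//B3LYP-D3(BJ)/def2-SVP, the gas phase, with a barrier measured from the separated molecules. Each member's transition state is the exo one; the endo paths are not compared here. In the calculation, from the difluoromethyl member to the 3,5-difluorophenyl member the barrier in electronic energy above the separated molecules at ωB97M-V/def2-TZVP//B3LYP-D3(BJ)/def2-SVP in the gas phase goes up by 6.6 kcal/mol, from 21.2 kcal/mol to 27.8 kcal/mol.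

Let us now set the two transition states side by side. Bond orders are Wiberg bond orders in the IAO basis, at B3LYP-D3(BJ)/def2-SVP. The transition state is central in both members.

We begin at C4, the atom that carries the group. The bond ending there is C5-C4, and we ask how far it has come in each member. The two members are about the same in the mean share of their change in bond order that the two forming bonds have made and the share of its change in bond order that C5-C4 has made, all at the transition state.

The other new bond closes on O9, the atom joined to C4. How far has C8-O9 come in each member? The share of its change in bond order that C8-O9 has made at the transition state of the difluoromethyl member, 32%, is smaller than that at the transition state of the 3,5-difluorophenyl member, 42%. Comparing the two new bonds at one saddle point, C5-C4 is further along than C8-O9 at the transition state of the difluoromethyl member.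

How evenly do the two new bonds change in each member? The synchronicity at the transition state of the 3,5-difluorophenyl member, 0.95, is larger than that at the transition state of the difluoromethyl member, 0.79.

Then the end of the path, where the ring is closed in `CC1=C(F)CO[C@@H](c2cc(F)cc(F)c2)C1` and in `CC1=C(F)CO[C@@H](C(F)F)C1`. For these two products, the reaction energy in electronic energy between the separate, relaxed molecules of the two sides at ωB97M-V/def2-TZVP//B3LYP-D3(BJ)/def2-SVP in the gas phase for the difluoromethyl member, -32.9 kcal/mol, is lower than that for the 3,5-difluorophenyl member, -24.8 kcal/mol.

We return once to the two barriers, where the barrier in electronic energy above the separated molecules at B3LYP-D3(BJ)/def2-SVP in the gas phase for the 3,5-difluorophenyl member, 22.3 kcal/mol, is higher than that for the difluoromethyl member, 14.1 kcal/mol.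

Does the progress of C8-O9 go along with the barrier here?

In this pair the lower barrier in electronic energy above the separated molecules at ωB97M-V/def2-TZVP//B3LYP-D3(BJ)/def2-SVP in the gas phase goes with the smaller share of its change in bond order that C8-O9 has made at the transition state.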